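Which bonds change in `C[C:3]1(C)[C:8](=O)[O:6][C@@H:2]1c1ccccc1Cl>>C[C:3](C)=[CH:2]c1ccccc1Cl.O=[C:8]=[O:6]`, and how high is its barrier?

C3 carries two methyl groups, C2 carries a hydrogen and a phenyl ring with chlorine at the ortho position, and C8 is a carbonyl carbon with its exocyclic oxygen. The step drawn here, read from left to right, is a loss of carbon dioxide from a beta-lactone ([2+2] cycloreversion to an alkene).

The reactant `C[C:3]1(C)[C:8](=O)[O:6][C@@H:2]1c1ccccc1Cl` is a lactone with a four-membered ring of three carbons and one oxygen. The ring runs from C3 to C8, from C8 to O6, from O6 to C2 and from C2 back to C3. C3 has no hydrogen: its four bonds go to the two methyl carbons, to C8 and to C2. C2 is the one stereocentre of the molecule, bonded to O6, to C3, to the phenyl ring and to its hydrogen. O6 is the single-bonded oxygen of the ester group, joined to C8 and C2.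

Each of the four ring bonds changes in this step. C3-C8 breaks, and C2-O6 breaks. C3-C2 rises to a double bond, and O6-C8 rises to a double bond. C3-C8 and C2-O6 share no atom, so the ring comes apart into two fragments, one holding C3 and C2, the other C8 and O6. The methyl groups, the hydrogen on C2 and the phenyl ring carry no change of bond.

New in the products are the carbon-carbon double bond of the alkene `C[C:3](C)=[CH:2]c1ccccc1Cl`, where C3 bears its two methyl groups and C2, now no stereocentre, bears its hydrogen and the chlorinated phenyl ring, and the second double bond on C8 in carbon dioxide `O=C=O`.

B3LYP-D3(BJ)/def2-SVP for energies, geometries and harmonic frequencies alike, an ideal gas at 298.15 K and 1 atm; in this class one molecule passes through the saddle point, and barriers count from the reactant at its lowest located minimum. The Gibbs free energy of activation is the electronic barrier plus the changes in zero-point energy and thermal enthalpy, plus the entropy term, which is minus the temperature times the change in entropy. In electronic energy 40.3 kcal/mol, in free energy 36.3 kcal/mol: this reaction's correction comes to -4.0 kcal/mol. By itself the entropy term is -1.7 kcal/mol: on one molecule's way to the saddle point, translation and nearly all rotation stay as they were. 170 reactions counted for the class: a median correction of -2.9 kcal/mol, four in five between -3.4 kcal/mol and -2.3 kcal/mol; here it lies under that range. A margin of 0.6 kcal/mol around the electronic barrier less 2.9 kcal/mol took in at least four in five of these reactions: keep it for a further reaction. What the median correction gives here, 37.4 kcal/mol, misses the computed 36.3 kcal/mol by 1.1 kcal/mol: outside the margin.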